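The ethoxy member: `CC(=O)[CH:5]=[N+:6]=[N-:7].CCO[C:2]#[CH:8]>>CCO[C:2]1=[CH:8][C@H:5](C(C)=O)[N:6]=[N:7]1`. The isopropyl member: `CC(=O)[CH:5]=[N+:6]=[N-:7].CC(C)[C:2]#[CH:8]>>CC(=O)[C@H:5]1[N:6]=[N:7][C:2](C(C)C)=[CH:8]1`. One class holds both reactions shown: taken from left to right as drawn, either one is a 1,3-dipolar cycloaddition of a diazo compound to an alkyne.

One swap separates the two: the ethoxy group on C2 of the ethoxy member is an isopropyl group on C2 of the isopropyl member. The left-hand side of each member holds two molecules. One is the same diazo compound in both, with an acetyl group and a hydrogen on C5, then the chain C5, N6, N7, with a formal plus charge on N6 and a formal minus charge on N7. The other is a terminal alkyne, with the triple bond between C2 and C8 and a hydrogen on C8. The right-hand side of each member is one neutral molecule with a ring of five atoms: C5, N6, N7, C2, C8. Two bonds stand on the right-hand side that the left-hand side lacks: C5-C8 and N7-C2. No connection between ring atoms is gone outright: C5-N6 drops to a single bond, and C8-C2 drops from a triple to a double bond. The changed group sits directly on an atom whose bonds change, on both sides: on the alkyne carbon C2 at the left, on the ring carbon C2, bonded to N7 and C8, at the right. The ethoxy group is attached through its oxygen, the isopropyl group through its central carbon.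

The four reaction energies are electronic energies, computed at B3LYP-D3(BJ)/def2-SVP; reaction energies are ranked with their signs, the more negative being the lower, and not ranked at 1.0 kcal/mol or less apart; reactants and products keep their gas-phase structures, and the solvent model is applied to these in a single-point calculation; a reaction energy is, for both members, the difference between the separate, relaxed molecules of the two sides, left-hand side subtracted from right-hand side. In the gas phase the ethoxy member shows a reaction energy of -55.6 kcal/mol, the isopropyl member one of -47.6 kcal/mol: the ethoxy member is lower in reaction energy by 8.0 kcal/mol. The reaction energies in a conductor-like polarizable continuum model of acetonitrile are -55.1 kcal/mol (the ethoxy member) and -46.5 kcal/mol (the isopropyl member): a difference of 8.6 kcal/mol, and the ethoxy member lies lower. On paper, the isopropyl member's reaction forwards and the ethoxy member's backwards add up to an exchange, whose energy is the isopropyl member's reaction energy less the ethoxy member's. From the gas phase to the conductor-like model of acetonitrile, +0.5 kcal/mol is the shift of the ethoxy member's reaction energy and +1.1 kcal/mol that of the isopropyl member's; that takes the difference from +8.0 kcal/mol to +8.6 kcal/mol: a change of 0.6 kcal/mol. The count for this class covers 329 pairs built from 315 reactions: by size, reaction energies shift by 1.0 kcal/mol in the median and differences change by 0.6 kcal/mol; eight in ten differences change by no more than 1.6 kcal/mol; a lower member can be named in the gas phase in 261 pairs: in the conductor-like model of acetonitrile the same member is lower in 227, the other in none, and the call is too close in 34; this pair was itself counted. For a pair of the class that was not counted, no correction is applied: the difference in the gas phase is taken over in the conductor-like model of acetonitrile, and eight times out of ten that misses by 1.6 kcal/mol or less; in 227 of the 261 ranked pairs the lower member stays the same; the 0.6 kcal/mol of a difference compares with 1.0 kcal/mol for a reaction energy on its own: larger, though not double; the counts compare one setting with the other and give no verdict on the continuum model. The rule, applied to this pair, misses by 0.6 kcal/mol, within the 1.6 kcal/mol allowed; the ranking is the same both times: the ethoxy member lies lower in the gas phase and in the conductor-like model of acetonitrile.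

How often such an estimate holds was counted on some computed cases of the class; for further cases it may hold less often.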